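The reacting atoms of `CO[C:2](=[S:6])[O:1][c:9]1ccc(C2CCC2)cc1>>CO[C:2]([S:6][c:9]1ccc(C2CCC2)cc1)=[O:1]` form one short chain: a central carbon, C2, carries a methoxy group, a doubly bonded sulfur, S6, and a singly bonded oxygen, O1, and O1 links C2 to C9, a carbon of a benzene ring. The step drawn here, read from left to right, is a 1,3 shift of an aryl group from oxygen to sulfur in O-aryl thiono compounds. The reactant `CO[C:2](=[S:6])[O:1][c:9]1ccc(C2CCC2)cc1` is a thionocarbonate. Its C2 has three heteroatom neighbours, two oxygens and one sulfur, and its S6 is terminal, bonded to C2 alone. C9 has O1 and two ring carbons as neighbours, and each of those ring carbons bears one hydrogen. The benzene ring carries one further substituent, a cyclobutyl group, para to C9. That group is a saturated ring of four carbons, attached through one of them. The product `CO[C:2](=[O:1])[S:6][c:9]1ccc(C2CCC2)cc1` is a thiocarbonate. Its C2 bears the methoxy group, a doubly bonded O1 and a singly bonded S6, and S6 links C2 to C9, whereas O1 is terminal, bonded to C2 alone. The C9-S6 bond is new on the product side. The C9-O1 bond is gone. O1-C2 rises to a double bond, and C2-S6 drops to a single bond. Both molecules are neutral, with no formal charge on any atom. Both levels are run on one set of geometries, from B3LYP-D3(BJ)/def2-SVP; by reaction energy is meant the difference between the reactant and the product, each at its lowest located minimum; the energies are electronic, in the gas phase. This step's reaction energy reads -13.0 kcal/mol at B3LYP-D3(BJ)/def2-SVP and -14.9 kcal/mol at ωB97M-V/def2-TZVP; that is a shift of -1.9 kcal/mol. Over 253 counted steps of this class, the median shift is -1.4 kcal/mol, with eight of ten between -1.9 kcal/mol and -1.0 kcal/mol; this step, one of those counted, lies at the lower end of that span. As to a further step of the class, the class's rule gives that step's reaction energy at ωB97M-V/def2-TZVP as the one at B3LYP-D3(BJ)/def2-SVP less 1.4 kcal/mol, give or take 0.5 kcal/mol, that span's farthest reach from its median; such a margin covers the move from one level to the other and says nothing of the error left at the second. For this step the rule yields -13.0 kcal/mol less 1.4 kcal/mol, that is -14.4 kcal/mol; the value computed at ωB97M-V/def2-TZVP is -14.9 kcal/mol, a gap of 0.5 kcal/mol, inside the margin; taken over unchanged, the value at B3LYP-D3(BJ)/def2-SVP would lie 1.9 kcal/mol from the one at ωB97M-V/def2-TZVP.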